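`CS[C:1](=[S:9])[O:3][c:4]1cccc(F)c1`

C4-S9 forms and C4-O3 breaks in the step `CS[C:1](=[S:9])[O:3][c:4]1cccc(F)c1>>CS[C:1]([S:9][c:4]1cccc(F)c1)=[O:3]`. The step drawn here, read from left to right, is a 1,3 shift of an aryl group from oxygen to sulfur in O-aryl thiono compounds.

What stands around these atoms? C4 is a carbon of the benzene ring, and a fluorine sits meta to it. O3 links that ring to C1, and C1 also bears S9 and a methylthio group. As drawn, O3-C1 rises to a double bond and C1-S9 drops to a single bond.

Does the aryl group pass from O3 to S9 in one movement, or does an intermediate lie on the way? The path has a single stage.

What does the saddle point look like? The path starts with C4-O3 measuring 1.39 Å at the reactant end of the path and ends with C4-S9 measuring 1.78 Å at the product end of the path. The optimised structure between them, with a single imaginary frequency of 563i cm-1, has C4-S9 at 2.31 Å and C4-O3 at 1.86 Å at the transition state.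

How far has each bond come? The bond orders are of Wiberg's kind, in the IAO basis and the charges are IAO charges, at B3LYP-D3(BJ)/def2-SVP. The saddle point holds a bond order of 0.53 for C4-S9 at the transition state and a bond order of 0.43 for C4-O3. C4-S9 has made 52% of its change in bond order, and C4-O3 has made 55% of its change in bond order. At the transition state, C4-O3 and C4-S9 are about equally far along, with a synchronicity of 0.97 at the transition state. This is a central transition state.

And the two bonds at C1, which trade double-bond character? In the calculation the same structure has a bond order of 1.42 for O3-C1 at the transition state and a bond order of 1.32 for C1-S9.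

What happens to the charge on the two atoms that exchange the ring? S9 starts with -0.15 e on S9 at the reactant end of the path and arrives at -0.04 e on S9 at the transition state. O3 starts with -0.29 e on O3 at the reactant end of the path and arrives at -0.37 e on O3 at the transition state.

How high is the pass, and where does the step end? Unless something else is named, barriers are counted from the minimum at the reactant end of the path and given in free energy (harmonic, 1 M), in the gas phase, at ωB97M-V/def2-TZVP//B3LYP-D3(BJ)/def2-SVP. The calculation gives a barrier of 40.7 kcal/mol in free energy (harmonic, 1 M) above the minimum at the reactant end of the path at ωB97M-V/def2-TZVP//B3LYP-D3(BJ)/def2-SVP in the gas phase. The far side of the pass brings a reaction energy of -15.4 kcal/mol in free energy (harmonic, 1 M) between the minima at the two ends of the path at ωB97M-V/def2-TZVP//B3LYP-D3(BJ)/def2-SVP in the gas phase.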